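In `[O:3]=[C:7]=[CH2:4].C=[C:9](C#N)[NH:5]C>>C=[C:9](C#N)[CH2:4][C:7](=[O:3])[NH:5]C`, the bonds to be made are C4-C9 and N5-C7, and the bond to be broken is N5-C9. This step is classed by the bonds that change in it: a carbon-carbon bond forms, a carbon-nitrogen bond forms, a carbon-nitrogen bond breaks and a carbon-carbon double bond becomes a single bond; the other members are steps that start from two molecules, taken from a public data set and computed anew, that share this pattern. The sorting looks at the changing bonds and at which of them share an atom, at nothing beyond in the molecules; the members hold up to 10 non-hydrogen atoms. One molecule, `[CH2:4]=[C:7]=[O:3]`, is ketene: C7 bears no hydrogen and carries O3 by one double bond and C4 by another, and C4 is a methylene end with two hydrogens. The other molecule, `C=[C:9](C#N)[NH:5]C`, is an acrylonitrile with a methylamino group on its inner alkene carbon: C9 carries a terminal methylene by a double bond, a cyano group and N5, and N5 bears one hydrogen and a methyl group. In this step, C9 exchanges its nitrogen for the methylene carbon of the ketene, N5 attaches to the central ketene carbon, and C4-C7 drops to a single bond. At the saddle point the reacting atoms C4, C7, N5 and C9 form a four-membered ring, and O3 lies outside it. The product, `C=[C:9](C#N)[CH2:4][C:7](=[O:3])[NH:5]C`, is a secondary amide: C7 is now its carbonyl carbon, bearing O3, N5 and C4, and C4 is a methylene group linking C7 to C9.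
Both barriers count from the separated molecules, at B3LYP-D3(BJ)/def2-SVP in the gas phase, with geometries and harmonic frequencies of that level; in this class two molecules meet at the saddle point. The zero-point energy is the vibrational energy left at absolute zero; the saddle point's share less the starting point's is added to the electronic barrier. The electronic barrier of this step, 49.0 kcal/mol, becomes 50.7 kcal/mol with zero-point energy: the correction amounts to +1.7 kcal/mol. Four in five of 210 counted steps of the class show a correction from +0.3 kcal/mol to +1.9 kcal/mol, median +1.1 kcal/mol; this step's correction lies inside that range. Adding 1.1 kcal/mol to the electronic barrier of each of these steps gave the one with zero-point energy to within 0.8 kcal/mol in at least four cases in five: the margin to keep. The rule's answer for this step is 50.1 kcal/mol, the calculated barrier 50.7 kcal/mol; they part by 0.6 kcal/mol: inside the margin.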